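What the forecaster could see was the reaction as drawn, `CC/[CH:2]=[N+:7](/C)[O-:1].CC[C:9](C)=[CH2:6]>>CC[C@H:2]1[N:7](C)[O:1][C@:9](C)(CC)[CH2:6]1`, along with the bonds that change, the level and the medium. What it could not see was any number of the calculation.

As drawn, from left to right, this step is a 1,3-dipolar cycloaddition of a nitrone to an alkene.

The drawing settles which atoms take part. The dipole runs from O1 through N7 to C2, with the formal positive charge on N7 and the formal negative charge on O1. C2 bears an ethyl group and N7 a methyl group. In the alkene, C6 is a methylene end, while C9 bears a methyl and an ethyl group. Two bonds form, C2-C6 and O1-C9, and a ring of five atoms closes. C2-N7 and C6-C9 each drop to a single bond.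

How long should the two forming bonds be at the transition state? The forecaster thought that C2-C6 would be well advanced, because it would join two unhindered carbons and build most of the new electron density. It expected O1-C9 to lag, because the oxygen would have to pass the methyl and ethyl groups on C9. The forecaster concluded that C2-C6 would be short and that O1-C9 would be long.

How high should the climb be? The forecaster judged the alkyl groups to be only mildly activating. It expected the barrier of a neutral, uncatalysed step, and it also expected a cost for bringing the two partners into an ordered ring.

What should the transition state look like? The forecaster argued that bond formation would be partial at both centres, with neither bond close to its final length. It concluded that the transition state would be central.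

The calculation now takes up the same questions. It locates a saddle point with a single imaginary frequency of 393i cm-1, and along the path the bonds change in one stage.

The carbon-carbon contact comes up for inspection here. The optimised structure has C2-C6 measuring 2.17 Å at the transition state. The forecast of 2.20 Å for C2-C6 was 0.03 Å too long, which counts as a hit.

On the oxygen side of the ring, the same structure has O1-C9 measuring 2.18 Å. The forecast of 2.45 Å for O1-C9 was 0.27 Å too long.

What do these contacts become in the closed ring? The product structure has C2-C6 measuring 1.54 Å at the product end of the path and O1-C9 measuring 1.46 Å.

Which motion carries the system across the saddle point? C2-C6 makes up 64% of the stretching of the two forming bonds in the imaginary mode, and O1-C9 makes up 36% of the stretching of the two forming bonds in the imaginary mode.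

The energies are next, and here the level is ωB97M-V/def2-TZVP//B3LYP-D3(BJ)/def2-SVP in the gas phase, energies are told in free energy (low modes after Grimme, 1 atm) and a barrier is measured from the complex of the two partners, save where something else is named. Keeping the structures of the saddle point and of the minima on both sides as B3LYP-D3(BJ)/def2-SVP gave them, the barrier in free energy (low modes after Grimme, 1 atm) above the complex of the two partners in the gas phase is 19.3 kcal/mol at B3LYP-D3(BJ)/def2-SVP, 23.4 kcal/mol at M06-2X/def2-TZVP, 20.3 kcal/mol at PBE0-D3(BJ)/def2-TZVP, 24.4 kcal/mol at ωB97X-D/def2-TZVP and 22.5 kcal/mol at ωB97M-V/def2-TZVP. The blind forecast of 22.0 kcal/mol for the barrier in free energy (low modes after Grimme, 1 atm) above the complex of the two partners at ωB97M-V/def2-TZVP//B3LYP-D3(BJ)/def2-SVP in the gas phase was 0.5 kcal/mol too low, which counts as a hit.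

What does the whole step release or cost? The computed answer is a -22.2 kcal/mol reaction energy at ωB97M-V/def2-TZVP//B3LYP-D3(BJ)/def2-SVP in the gas phase, in free energy (low modes after Grimme, 1 atm), between the minima at the two ends of the path.

Charges and bond orders remain, and for these the bond orders are of Wiberg's kind, in the IAO basis and the charges are IAO charges, at B3LYP-D3(BJ)/def2-SVP.

What happens to the charges on the four reacting atoms? The path takes the oxygen of the dipole from O1 with a charge of -0.54 e at the reactant end of the path to O1 with a charge of -0.47 e at the transition state. The carbon end of the dipole goes from C2 with a charge of -0.09 e at the reactant end of the path to C2 with a charge of -0.02 e at the transition state. The methylene end of the alkene goes from C6 with a charge of -0.34 e at the reactant end of the path to C6 with a charge of -0.34 e at the transition state. Its substituted end goes from C9 with a charge of 0.05 e at the reactant end of the path to C9 with a charge of 0.09 e at the transition state.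

How far have the bonds come at the saddle point? The bond order of C2-C6 at the transition state, 0.40, is larger than that of O1-C9, 0.30. The three bonds of the old frameworks stand at a C2-N7 bond order of 1.34 at the transition state, a C6-C9 bond order of 1.50 and an N7-O1 bond order of 1.20. C2-C6 has covered 41% of the way to its product bond order, and O1-C9 has covered 33% of the way to its product bond order. On average the two forming bonds stand at 37% of their change in bond order. The blind forecast that the transition state would be central does not hold: this is an early transition state.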